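A silyl group and a branched alkyl chain sit on the carbonyl carbon in the step `CC(C)C[C:1](=[O:7])[SiH3:5]>>CC(C)C[C:1][O:7][SiH3:5]`. The step drawn here, read from left to right, is a 1,2-shift of silicon from carbon to oxygen in an acylsilane. In the reactant `CC(C)C[C:1](=[O:7])[SiH3:5]`, C1 has three neighbours: it is doubly bonded to O7 and singly bonded to Si5 and to the methylene carbon of the chain, which leads on to a carbon bearing two methyl groups. Si5 bears three hydrogens, and O7 is a terminal oxygen. The product `CC(C)C[C:1][O:7][SiH3:5]` is a carbene: C1 has two neighbours, the methylene carbon and O7, and carries no hydrogen. O7 now bridges C1 and Si5, in the manner of an ether oxygen. Neither side carries a formal charge. Si5-O7 is the new bond, Si5-C1 breaks, and C1-O7 drops to a single bond. Only the level of the energy changes: the geometries are those of B3LYP-D3(BJ)/def2-SVP; the comparison is of electronic energies in the gas phase; each reaction energy is taken between the reactant and the product, each at its lowest located minimum. For this step the calculation gives a reaction energy of 34.9 kcal/mol at B3LYP-D3(BJ)/def2-SVP and of 27.7 kcal/mol at ωB97M-V/def2-TZVP: the reaction energy shifts by -7.2 kcal/mol. Over 105 counted steps of this class, shifts run from -6.9 kcal/mol to -6.3 kcal/mol in eight cases of ten, with a median of -6.6 kcal/mol; among those counted, this step lies under that span. For a further step of this class, the estimate of the reaction energy at ωB97M-V/def2-TZVP is the value at B3LYP-D3(BJ)/def2-SVP less 6.6 kcal/mol, usually to within 0.3 kcal/mol, that span's farthest reach from its median; it is the shift's spread that the margin measures: how near either level comes to the true value is another matter. This step by the rule: 34.9 kcal/mol less 6.6 kcal/mol comes to 28.3 kcal/mol; the calculation at ωB97M-V/def2-TZVP has 27.7 kcal/mol; the difference, 0.6 kcal/mol, is outside the margin.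

How often such an estimate holds was counted on some computed cases of the class; for further cases it may hold less often.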